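The bonds that have to be made and broken are read off one reaction: `c1cc([C:3]([CH:4]=[C:1]=[O:2])=[O:6])co1.C[C:10](C(F)(F)F)=[O:7]>>C[C@@:10]1(C(F)(F)F)[O:6][C:3](c2ccoc2)=[CH:4][C:1](=[O:2])[O:7]1`. O6-C10 forms and C1-O7 forms. These are the two new bonds, and no bond breaks: every other change is a change of order.

What is each partner? `[O:2]=[C:1]=[CH:4][C:3](=[O:6])c1ccoc1` carries a ketene unit of O2, C1 and C4. C4 bears one hydrogen and stands on C3, a ketone carbon whose oxygen is O6 and whose other substituent is a furan ring. `C[C:10](=[O:7])C(F)(F)F` is a ketone as well: its carbonyl carbon C10 bears a methyl group and a trifluoromethyl group, and its oxygen is O7.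

Which atoms meet? The ketene partner supplies a chain of four atoms, O6, C3, C4 and C1. The trifluoromethyl ketone supplies two, C10 and O7. O6 bonds to C10 and O7 bonds to C1, so a ring closes. The product `C[C@:10]1(C(F)(F)F)[O:7][C:1](=[O:2])[CH:4]=[C:3](c2ccoc2)[O:6]1` contains a six-membered ring with two ring oxygens. Walking round it from C10, one passes O6, C3, C4, C1 and O7 and returns to C10.

What becomes of the other bonds? C3-C4 rises to a double bond, with the furan ring on C3 and the one hydrogen on C4. O6-C3 drops to a single bond. C4-C1 drops to a single bond. C10-O7 drops to a single bond, and C10 then holds four single bonds: to the methyl group, the trifluoromethyl group, O6 and O7. That makes C10 a stereocentre in the product as drawn. O2-C1 is drawn as a double bond on both sides, and C1 remains a carbonyl carbon, now bound to O7 and C4.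

How high is the saddle point that joins these structures?

Energies are electronic, at B3LYP-D3(BJ)/def2-SVP; the barrier is counted from the complex of the two partners; each number in a solvent rests on single points at the gas-phase geometries and is set against the gas phase; 0.5 kcal/mol or less counts as about the same. The calculation finds a barrier of 7.5 kcal/mol in the gas phase.

In acetonitrile the conductor-like model raises the barrier by 0.6 kcal/mol and SMD raises it by 0.3 kcal/mol: the second counts as about the same as in the gas phase. In toluene the conductor-like model raises the barrier by 0.4 kcal/mol and SMD raises it by 0.2 kcal/mol: both count as about the same as in the gas phase. In the conductor-like model the barrier comes out about the same in acetonitrile and in toluene: 0.2 kcal/mol apart.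

The charges are IAO charges. The labelled atoms are, as drawn, the ketene atoms C1, C4 and O2, the ketone carbon C3 with its oxygen O6, and the carbonyl carbon C10 with its oxygen O7; at them O6-C10 and C1-O7 form, C3-C4 rises to a double bond, and O6-C3, C4-C1 and C10-O7 drop to single bonds. At the transition state the labelled atoms bear about as much charge, signs aside, as at the reactant end of the path. Take 100 steps computed alike whose labelled atoms bear about as much charge, signs aside, at the transition state: acetonitrile in the conductor-like model lowers the barrier in 47 of them, leaves it about the same in 35 and raises it in 18; this step is among the 18 with the higher barrier; in SMD acetonitrile leaves this step's barrier about the same.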